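Notes for later, the step as drawn: `C=[CH2:6].C=[C:7](C)[N:9](C)C>>C=[CH:6][N:9](C)C.C=[CH:7]C`.

The forecaster pictured an exchange between two alkenes, in which a vinylic hydrogen on one and the dimethylamino group on the other swap places. Partner A is `C=[CH2:6]`, which bears H6 and C6, and partner B is `C=[C:7](C)[N:9](C)C`, which bears C7 and N9. Reading the drawing, C6-H6 breaks and N9-C7 breaks, while C7-H6 forms and N9-C6 forms, so H6 and N9 trade carbons. C7 also bears a methyl group, and N9 bears two.

The forecaster reasoned that no metal, radical or charge would be on hand to lower the cost. It reasoned that the four-membered arrangement would force the hydrogen to sit roughly midway between C6 and C7, with the nitrogen bridging the same two carbons. The forecaster concluded that both migrating groups would pass through geometries with badly distributed bonding. It expected a barrier in the range of forbidden four-centre exchanges. The forecaster judged the exchange to be close to thermoneutral, since it would trade one enamine for another and one terminal alkene for a methyl-substituted one. A transition state for such an exchange should be roughly central. The hydrogen should be shared almost evenly, with the breaking and forming carbon-hydrogen distances close to one another.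

Time to see what the calculation does with all this. Energy comes first, and here energies are given in electronic energy at ωB97M-V/def2-TZVP//B3LYP-D3(BJ)/def2-SVP in the gas phase, unless something else is named, and a barrier is counted from the complex of the two partners. In the calculation, the exchange needs a barrier in electronic energy above the complex of the two partners at ωB97M-V/def2-TZVP//B3LYP-D3(BJ)/def2-SVP in the gas phase that comes to 92.7 kcal/mol. The blind forecast of 70.0 kcal/mol for the barrier in electronic energy above the complex of the two partners at ωB97M-V/def2-TZVP//B3LYP-D3(BJ)/def2-SVP in the gas phase lies 22.7 kcal/mol under the calculated value.

Next the hydrogen, which has to cross from C6 to C7. The bond that breaks sits at the start as C6-H6 at 1.09 Å at the reactant end of the path. The optimised structure then has C6-H6 at 1.58 Å at the transition state. The forecast of 1.38 Å for C6-H6 is 0.20 Å shorter than the calculated value. On the receiving carbon, the new bond finishes as C7-H6 at 1.10 Å at the product end of the path. The computed geometry of the saddle region has C7-H6 at 1.58 Å at the transition state. The forecast of 1.42 Å for C7-H6 is 0.16 Å shorter than the calculated value.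

Now the nitrogen bridge. The drawn bond from the partner B side appears as N9-C7 at 1.39 Å at the reactant end of the path. Across the ring the structure shows N9-C7 at 1.55 Å at the transition state, next to N9-C6 at 1.52 Å. The new bond to nitrogen finishes as N9-C6 at 1.38 Å at the product end of the path.

On to the orbitals of the two molecules. The pair to look at is the HOMO of partner B at -5.2 eV at B3LYP-D3(BJ)/def2-SVP, set against the LUMO of partner A at 0.1 eV at B3LYP-D3(BJ)/def2-SVP. The gap from the HOMO of partner A to the LUMO of partner B at B3LYP-D3(BJ)/def2-SVP, 8.6 eV, is larger than the gap from the HOMO of partner B to the LUMO of partner A at B3LYP-D3(BJ)/def2-SVP, 5.4 eV.

A note for everything that comes next: by bond order is meant the Wiberg bond order in the IAO basis, by charge the IAO charge, at B3LYP-D3(BJ)/def2-SVP. Take the migrating atom: H6 with a charge of 0.14 e at the reactant end of the path, then H6 with a charge of -0.10 e at the transition state. Next comes the nitrogen: N9 with a charge of -0.17 e at the reactant end of the path, then N9 with a charge of 0.05 e at the transition state. Between the molecules, partner B has given up 0.26 e of charge at the transition state, and partner A has taken up 0.26 e of charge at the transition state.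

Last question: how far has each bond come? Of the two forming bonds, the bond order of N9-C6 at the transition state, 0.87, is larger than that of C7-H6, 0.35. Of the two breaking bonds, the bond order of C6-H6 at the transition state, 0.37, is smaller than that of N9-C7, 0.84. N9-C6 stands at 75% of its change in bond order at the transition state, and C6-H6 stands at 61% of its change in bond order. C7-H6 stands at 37% of its change in bond order, and N9-C7 stands at 27% of its change in bond order. For the pair at nitrogen, N9-C6 is further along than N9-C7 at the transition state. For the pair at hydrogen, at the transition state, C6-H6 is further along than C7-H6. The path runs in one stage. The four forming and breaking bonds have made 50% of their change in bond order on average at the transition state, with a synchronicity of 0.76 at the transition state. The blind forecast that the transition state would be central holds: this is a central transition state.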